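What sits on the reacting atoms? In `C/[N:4]=[CH:8]/[CH:6]=[CH:7]\[O:3][C:9](=O)c1ccccc1`, N4 carries a methyl group and is double-bonded to C8. O3 is bonded to C7 and to C9, and C9 is a carbonyl carbon that also carries a phenyl ring. Between N4 and O3 runs an open chain of three carbons, C8, C6 and C7, each bearing one hydrogen.

What does the molecule become? The step leads to `C[N:4](/[CH:8]=[CH:6]\[CH:7]=[O:3])[C:9](=O)c1ccccc1`.

The step drawn here, read from left to right, is a 1,5-shift of an acyl group from oxygen to nitrogen.

Which bonds change? N4-C9 forms and O3-C9 breaks. N4-C8 drops to a single bond, and C8-C6 rises to a double bond. C6-C7 drops to a single bond, and C7-O3 rises to a double bond.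

What do the reacting atoms bear in the product? N4 now bears three carbons: the methyl carbon, C8 and C9. It is the nitrogen of an amide. O3 is now the aldehyde oxygen on C7.

Barriers from the reactant at its lowest located minimum, in electronic energy, in the gas phase, on geometries optimised at B3LYP-D3(BJ)/def2-SVP. This step's barrier is 16.1 kcal/mol at M06-2X/def2-TZVP and 14.8 kcal/mol at ωB97M-V/def2-TZVP: it moves by -1.3 kcal/mol. In its class, 146 steps computed alike, the same change comes to -0.9 kcal/mol in the median and to between -1.8 kcal/mol and -0.5 kcal/mol in eight of ten: this step lies inside that span. For a next step of this class computed alike, add the class's median to its barrier at M06-2X/def2-TZVP and allow 0.9 kcal/mol either way for the barrier at ωB97M-V/def2-TZVP: eight of ten or more of the counted steps lay inside. Left as it stands, this step's 16.1 kcal/mol at M06-2X/def2-TZVP lies 1.3 kcal/mol from its barrier at ωB97M-V/def2-TZVP; adding the median gives 15.2 kcal/mol and leaves 0.4 kcal/mol: within the allowance. This step is itself among the 146 steps counted.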